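Notes to self on one rearrangement, reading from the drawing: `CN(C)[c:7]1ccc[c:3]([O:5][CH2:2][CH:6]=[CH2:9])[cH:8]1>>CN(C)[C:7]1=CC=C[C:3](=[O:5])[C@@H:8]1[CH2:9][CH:6]=[CH2:2]`. On the left, C7 carries the dimethylamino group and C3 carries the oxygen O5. Both of these ring carbons are bonded to C8, so C8 is the ring carbon between the two substituents, and it bears one hydrogen. The other three ring carbons are unlabelled and carry one hydrogen each. O5 links the ring to an allyl chain: C2 is the methylene on oxygen, C6 is the middle carbon, and C9 is the terminal methylene, double-bonded to C6. C3 has a second ring neighbour with a hydrogen on it, but the drawing puts the chain on C8, the carbon between the substituents.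

On the right, the chain is attached to C8 through C9, so the end that was free on the left is now the bonded end. C2, once held by O5, is now the free terminal methylene, double-bonded to C6. O5 is a carbonyl oxygen on C3. C8 keeps its hydrogen and now has four single bonds. C7 still carries the dimethylamino group, and its double bond goes to the neighbouring unlabelled ring carbon. The six-membered carbon ring survives, but the benzene ring is gone: what is left is a ring ketone with two carbon-carbon double bonds.

What has to happen to get from left to right? One bond forms, C8-C9, and one breaks, O5-C2, and the rest change order. At the saddle point, six of the reacting atoms, C3, O5, C2, C6, C9 and C8, make up a ring with a boat shape, and C7 stands outside that ring. How high is the pass through it?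

No structure was relaxed in a solvent: each number there rests on single points at the gas-phase geometries and is set against the gas phase; energies are electronic, at B3LYP-D3(BJ)/def2-SVP, the barrier counted from the minimum at the reactant end of the path; 0.5 kcal/mol or less counts as about the same. For the step as drawn, the calculation gives a barrier of 35.6 kcal/mol in the gas phase. For acetonitrile, the conductor-like model lowers the barrier by 2.3 kcal/mol; SMD lowers it by 1.6 kcal/mol. For toluene, the conductor-like model lowers the barrier by 1.2 kcal/mol; SMD lowers it by 0.6 kcal/mol. Of the two solvents in the conductor-like model, acetonitrile gives the lower barrier, by 1.1 kcal/mol. Charges are IAO charges. The labelled atoms as drawn are the allyl carbons C2, C6 and C9, the oxygen O5 and the ring carbons C3, C7 and C8; at them C8-C9 forms, O5-C2 breaks, C3-O5 and C2-C6 each rise to a double bond, and C6-C9, C8-C3 and C7-C8 each drop to a single bond. The labelled atoms bear 0.19 e more charge, whatever its sign, at the transition state than at the reactant end of the path. Of every 100 steps computed alike whose labelled atoms bear over 0.10 e more charge, signs aside, at the transition state, acetonitrile in the conductor-like model lowers the barrier in 64, leaves it about the same in 20 and raises it in 16: this step is one of the 64 with the lower barrier; in SMD acetonitrile lowers this step's barrier.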